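Notes for later, starting with the drawing: `C/[N:8]=[N+:3](\C)[N-:4]C1CC1.C1C[CH:5]=[CH:7]O1>>C[N:8]1[N:3](C)[N:4](C2CC2)[C@@H:7]2OCC[C@H:5]12`. The left-hand molecule is a chain of three nitrogens, each carrying one group. N8 has a methyl group. The central N3 has a second methyl group and the formal plus charge. N4 has a cyclopropyl group and the formal minus charge. N8 and N3 are joined by a double bond, N3 and N4 by a single bond. The other molecule is a five-membered ring with one oxygen, and its one double bond is C5-C7. C7 is bonded to the ring oxygen, C5 is bonded to a ring methylene group, and each of the two carries one hydrogen. Neither carbon has any other substituent.

Now the right-hand side. N8 is bonded to C5 and N4 to C7, so the carbon next to the oxygen ends up on the nitrogen with the cyclopropyl group. The methyl-bearing N8 lands on the carbon next to the methylene group. A new five-membered ring appears, made of three nitrogens and two carbons, and it shares one edge with the oxygen ring. Each nitrogen in the product has three single bonds, and the formal charges are gone. The cyclopropyl ring takes no part: none of its bonds changes, and the same goes for the methyl groups. At the saddle point the reacting atoms form a ring of five atoms, and the shape is exo. Next question: how high is this step?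

No structure was relaxed in a solvent: each number there rests on single points at the gas-phase geometries and is set against the gas phase; energies are electronic, at B3LYP-D3(BJ)/def2-SVP, the barrier counted from the complex of the two partners; 0.5 kcal/mol or less counts as about the same. For this step the calculation finds a barrier of 13.8 kcal/mol in the gas phase. In the conductor-like model acetonitrile raises the barrier by 2.0 kcal/mol and toluene raises it by 1.1 kcal/mol. In SMD acetonitrile raises the barrier by 1.8 kcal/mol and toluene raises it by 0.3 kcal/mol: the second counts as about the same as in the gas phase. Between the conductor-like model and SMD the barrier differs most for toluene: by 0.8 kcal/mol, SMD's being the lower. Charges are IAO charges. The labelled atoms are the three chain nitrogens N8, N3 and N4 and the two ring carbons C5 and C7: N8-C5 and N4-C7 form, while N8-N3 and C5-C7 each drop to a single bond. Signs aside, the labelled atoms bear 0.22 e less charge at the transition state than at the reactant end of the path. Take 100 steps computed alike whose labelled atoms bear over 0.10 e less charge, signs aside, at the transition state: acetonitrile in the conductor-like model lowers the barrier in 31 of them, leaves it about the same in 35 and raises it in 34; this step is among the 34 with the higher barrier; in SMD acetonitrile raises this step's barrier.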